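`C[CH:7](O)[CH2:8][CH:9]=[N+:5]=[CH-:2]`

The bond to make is C7-C2 and the bond to break is C7-C8, in the reaction `C[CH:7](O)[CH2:8][CH:9]=[N+:5]=[CH-:2]>>C[CH:7](O)/[CH:2]=[N:5]\[CH:9]=[CH2:8]`.

Read the left side from the methyl group. C7 carries that methyl group and a hydroxyl group, and it is joined to the methylene carbon C8. C8 is joined to C9, C9 is double-bonded to N5, and N5 is double-bonded to the end carbon C2. N5 bears the formal positive charge and C2 the formal negative charge. On the right side the methyl and hydroxyl groups still stand on C7, and the carbon that holds C7 is now C2. C2 is double-bonded to N5, N5 is single-bonded to C9, and C9 is double-bonded to C8, now a methylene end. C9-N5 drops to a single bond and C9-C8 rises to a double bond. The drawn product carries no formal charges. The atoms C8, C9, N5 and C2 stay linked in that sequence on both sides, so C7 passes from one end of this chain to the other.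

With the drawn ends in view, the open matters are where the highest point of the path lies, how high it is, and how far the bond changes have come there.

Now to the path. The level is B3LYP-D3(BJ)/def2-SVP in the gas phase and the energies are given in electronic energy, unless something else is named; a barrier is counted from the minimum at the reactant end of the path. Throughout, by bond order is meant the Wiberg bond order in the IAO basis, by charge the IAO charge. Along the path the bonds change in one stage.

The atom to watch is C7, and the two distances to read are C7-C2 and C7-C8. 25% into the stretch of the path in which the bonds change, the electronic energy at B3LYP-D3(BJ)/def2-SVP in the gas phase stands at 45.5 kcal/mol above the minimum at the reactant end of the path; C7-C2 is 2.79 Å long (bond order 0.08), C7-C8 is 2.10 Å long (0.70).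

Where does the transition state lie? The transition state lies at 48% of the stretch of the path in which the bonds change.

And what stands at C7 there? 48% into the stretch of the path in which the bonds change, the electronic energy at B3LYP-D3(BJ)/def2-SVP in the gas phase stands at 58.1 kcal/mol above the minimum at the reactant end of the path; C7-C2 is 2.55 Å long (bond order 0.33), C7-C8 is 2.39 Å long (0.33).

How high is that transition state? The calculation gives a 58.1 kcal/mol barrier in electronic energy above the minimum at the reactant end of the path at B3LYP-D3(BJ)/def2-SVP in the gas phase. Beside it stands a 62.1 kcal/mol barrier in electronic energy above the minimum at the reactant end of the path at ωB97M-V/def2-TZVP//B3LYP-D3(BJ)/def2-SVP in the gas phase.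

How far have the bond changes come at the transition state as a whole? Judged by how far the bond changes have come at the transition state, 50% on average (under 40% early, over 60% late), the transition state is central; the per cent of the stretch says where it lies on the way, which is another measure.

Beyond the transition state the eye stays on C7, C2 and C8. 76% into the stretch of the path in which the bonds change, the electronic energy at B3LYP-D3(BJ)/def2-SVP in the gas phase stands at 39.4 kcal/mol above the minimum at the reactant end of the path; C7-C2 is 2.18 Å long (bond order 0.69), C7-C8 is 2.59 Å long (0.05). At 76% of that stretch the path is not yet at its end: the energy there lies 61.8 kcal/mol above the minimum at the product end of the path. The step closes with a reaction energy in electronic energy between the minima at the two ends of the path at B3LYP-D3(BJ)/def2-SVP in the gas phase that comes to -22.4 kcal/mol.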